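Here is the step, and here is what it asks of you: in `CC(=O)c1ccc(-c2cc[c:8](-[c:3]3[n:6][o:9][c:1](=O)[o:4]3)s2)cc1>>CC(=O)c1ccc(-c2cc[c:8]([N:6]=[C:3]=[O:4])s2)cc1.O=[C:1]=[O:9]`, C8-N6 forms, while C8-C3, N6-O9 and C1-O4 break. Read the left side with me. C8 is a carbon of the five-membered sulfur ring, and it is bonded to C3. C3 belongs to a second five-membered ring, which runs C3, N6, O9, C1, O4 and back to C3. C1 also carries a carbonyl oxygen outside that ring. What leaves? Look at the right side: C1 goes off with O9 and its carbonyl oxygen as carbon dioxide. What stays? N6, C3 and O4 remain on the sulfur ring as one group, bonded through N6 to C8. So C8 trades C3 for N6 as its neighbour. C3-O4 rises to a double bond, and so does O9-C1.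

As drawn, from left to right, this step is a loss of carbon dioxide from a dioxazolone to an isocyanate (the Lossen type).

How high is the barrier for all of this? And how much of your answer depends on the level you name? The saddle point and the minima on both sides were optimised at B3LYP-D3(BJ)/def2-SVP, and every other level you meet today is a single point on those structures. The setting, unless another is named: electronic energy, B3LYP-D3(BJ)/def2-SVP, the gas phase, with a barrier measured from the reactant at its lowest located minimum. The calculation gives a barrier that comes to 40.6 kcal/mol above the reactant at its lowest located minimum, in electronic energy at B3LYP-D3(BJ)/def2-SVP in the gas phase. Across the whole step, from the dioxazolone to the isocyanate and carbon dioxide, you get a reaction energy that comes to -39.6 kcal/mol between the separate, relaxed molecules of the two sides, in electronic energy at B3LYP-D3(BJ)/def2-SVP in the gas phase.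

Which name comes next? Take ωB97M-V/def2-TZVP, on those same structures. Its answer for the saddle point is a barrier that comes to 44.1 kcal/mol above the reactant at its lowest located minimum, in electronic energy at ωB97M-V/def2-TZVP//B3LYP-D3(BJ)/def2-SVP in the gas phase. With B3LYP-D3(BJ)/def2-SVP as the reference, ωB97M-V/def2-TZVP//B3LYP-D3(BJ)/def2-SVP gives a barrier, counted from the reactant at its lowest located minimum, that is 3.5 kcal/mol higher, in electronic energy in the gas phase. The whole step comes out with a reaction energy that comes to -35.8 kcal/mol between the separate, relaxed molecules of the two sides, in electronic energy at ωB97M-V/def2-TZVP//B3LYP-D3(BJ)/def2-SVP in the gas phase.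

One name remains: ωB97X-D/6-311+G(d,p), with a functional and a basis set of its own. What do you read for the saddle point now? You read a barrier that comes to 42.1 kcal/mol above the reactant at its lowest located minimum, in electronic energy at ωB97X-D/6-311+G(d,p)//B3LYP-D3(BJ)/def2-SVP in the gas phase. With B3LYP-D3(BJ)/def2-SVP as the reference, ωB97X-D/6-311+G(d,p)//B3LYP-D3(BJ)/def2-SVP gives a barrier, counted from the reactant at its lowest located minimum, that is 1.5 kcal/mol higher, in electronic energy in the gas phase. And the step as a whole? The calculation arrives at a reaction energy that comes to -42.5 kcal/mol between the separate, relaxed molecules of the two sides, in electronic energy at ωB97X-D/6-311+G(d,p)//B3LYP-D3(BJ)/def2-SVP in the gas phase.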